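How far does the barrier of this step differ from level to level: `O=C(C(F)(F)F)/[C:5](=[CH:1]\COC[CH:2]=[CH2:9])[CH:8]=[CH2:4]>>O=C(C(F)(F)F)[C:5]1=[CH:8][CH2:4][CH2:9][C@H:2]2COC[C@@H:1]21`?

Let us start with the bonds. Two new bonds have to be made, C1-C2 and C4-C9. In the drawing, C1-C5, C8-C4 and C2-C9 each drops to a single bond, and C5-C8 rises to a double bond. Now read along the chain: C1 and C2 are already tied to each other through two methylene groups and an oxygen atom, and C5 carries the trifluoroacetyl group. The product has a six-membered ring through C1, C5, C8, C4, C9 and C2, and this ring shares the C1-C2 bond with a five-membered ring that holds the oxygen. The step drawn here, read from left to right, is an intramolecular Diels-Alder reaction.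

The saddle point and the minima on both sides were optimised at B3LYP-D3(BJ)/def2-SVP, and every other level here is a single point on those structures. That leaves two questions for you. How high is the barrier at the geometry's own level, and what do the other levels give for these same structures?

One convention comes first: unless something else is named, an energy here is an electronic energy at B3LYP-D3(BJ)/def2-SVP in the gas phase and a barrier is counted from the reactant at its lowest located minimum. The geometry's own level puts the step at a 19.6 kcal/mol barrier at B3LYP-D3(BJ)/def2-SVP in the gas phase, in electronic energy, above the reactant at its lowest located minimum. The next single point brings a 22.6 kcal/mol barrier at B3LYP/def2-SVP//B3LYP-D3(BJ)/def2-SVP in the gas phase, in electronic energy, above the reactant at its lowest located minimum. With the basis set changed, the calculation yields an 18.7 kcal/mol barrier at B3LYP-D3(BJ)/6-31G(d)//B3LYP-D3(BJ)/def2-SVP in the gas phase, in electronic energy, above the reactant at its lowest located minimum. The last single point, with its own functional and basis set, comes to a 24.4 kcal/mol barrier at ωB97M-V/def2-TZVP//B3LYP-D3(BJ)/def2-SVP in the gas phase, in electronic energy, above the reactant at its lowest located minimum.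

What about the product end of the path? The geometry's own level has a -38.0 kcal/mol reaction energy at B3LYP-D3(BJ)/def2-SVP in the gas phase, in electronic energy, between the reactant and the product, each at its lowest located minimum. Next in the same order stands a -36.6 kcal/mol reaction energy at B3LYP/def2-SVP//B3LYP-D3(BJ)/def2-SVP in the gas phase, in electronic energy, between the reactant and the product, each at its lowest located minimum. Then comes a -38.6 kcal/mol reaction energy at B3LYP-D3(BJ)/6-31G(d)//B3LYP-D3(BJ)/def2-SVP in the gas phase, in electronic energy, between the reactant and the product, each at its lowest located minimum. The last entry is a -40.6 kcal/mol reaction energy at ωB97M-V/def2-TZVP//B3LYP-D3(BJ)/def2-SVP in the gas phase, in electronic energy, between the reactant and the product, each at its lowest located minimum.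

Now you can set each barrier beside the one at the geometry's own level, in the same order. For the first pair, from B3LYP-D3(BJ)/def2-SVP to B3LYP/def2-SVP//B3LYP-D3(BJ)/def2-SVP the barrier, counted from the reactant at its lowest located minimum, rises by 3.0 kcal/mol; both barriers are in electronic energy in the gas phase. For the second pair, from B3LYP-D3(BJ)/def2-SVP to B3LYP-D3(BJ)/6-31G(d)//B3LYP-D3(BJ)/def2-SVP the barrier, counted from the reactant at its lowest located minimum, moves by 0.9 kcal/mol: the two values count as about the same; both barriers are in electronic energy in the gas phase. For the third pair, from B3LYP-D3(BJ)/def2-SVP to ωB97M-V/def2-TZVP//B3LYP-D3(BJ)/def2-SVP the barrier, counted from the reactant at its lowest located minimum, rises by 4.8 kcal/mol; both barriers are in electronic energy in the gas phase.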